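`CC(C)(CCc1ccc(c(OC(C)C)c1)O)[N:6]1Cc2c(c(ccc2)F)C1.[CH3:2][Br:3]`

N6 of the substrate is a ring nitrogen with three carbon substituents and no hydrogen: two ring methylene groups and a carbon that bears two methyl groups. The two methylene groups link N6 to a benzene ring that carries a fluorine atom. A second benzene ring, with a hydroxyl and an isopropoxy group on adjacent carbons, is joined to the dimethyl-substituted carbon by a chain of two methylene groups. In the bromomethane, C2 carries three hydrogens and Br3. The reaction as drawn is `CC(C)(CCc1ccc(c(OC(C)C)c1)O)[N:6]1Cc2c(c(ccc2)F)C1.[CH3:2][Br:3]>>CC(C)Oc1cc(CCC(C)(C)[N@+:6]2([CH3:2])Cc3cccc(F)c3C2)ccc1O.[Br-:3]`. Two bonds change: N6-C2 forms and C2-Br3 breaks. In the product, N6 has four carbon substituents and a formal positive charge, and Br3 stands alone as bromide. The step is a displacement of halide from an alkyl halide by a tertiary amine. How high is the barrier of this step, and how does its number depend on the kind of energy and on the zero of the count?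

For a first number, gas-phase electronic energy is meant, counted from the separate molecules, save where noted. The geometries and energies were obtained with OrbMol v2, a neural network potential. The step has a barrier of 21.0 kcal/mol in electronic energy above the isolated molecules. The next question concerns the kind of energy. The barrier from the separate molecules grows by 14.9 kcal/mol as free energy (Grimme's treatment of low modes, 1 atm and 298 K) takes the place of electronic energy. The step then has a barrier of 35.9 kcal/mol in free energy above the separated molecules. The treatment of low modes after Grimme gives each vibration an entropy between that of a harmonic oscillator and that of a free rotor, closer to the rotor the softer the vibration, while zero-point energy and enthalpy stay harmonic. The barrier belongs to one starting conformer.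

From where, then, is a barrier between two partners counted? From the complex of both partners the electronic barrier is 8.1 kcal/mol higher than from the isolated molecules. On this second zero, this step has a barrier of 29.1 kcal/mol in electronic energy above the complex of both partners. Its free-energy counterpart is a barrier of 31.7 kcal/mol in free energy above the complex of the two partners. The potential was trained to match ωB97M-V with def2-TZVPD.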